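The bonds to account for in `COC(=O)[C:8]1=[C:4](C(F)(F)F)[C@H:3]2[CH:6]=[CH:7][C@@H:10]1[CH2:9][CH2:11]2>>COC(=O)[c:8]1[c:4](C(F)(F)F)[cH:3][cH:6][cH:7][cH:10]1.[CH2:9]=[CH2:11]` are C3-C11 and C10-C9: those two break, and no pair of atoms that was unbonded in the reactant ends up bonded. Everything else is a reshuffling of bond order among atoms that stay joined. C9-C11 rises to a double bond and leaves as ethylene. C3-C4, C3-C6, C8-C10 and C10-C7 gain double-bond character, and the double bonds C4-C8 and C7-C6 of the reactant become bonds of the six-membered ring of the product.

I read the reactant as a bicyclic skeleton with two bridgehead carbons, C3 and C10, each carrying one hydrogen. Three two-carbon bridges run between them. C4 and C8 form the substituted double bond, C6 and C7 form the unsubstituted double bond, and C9 and C11 form the saturated bridge. C4 carries the trifluoromethyl group and C8 carries the methyl ester. Both groups stay on their carbons, so in the product they sit on neighbouring ring carbons, ortho to each other.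

The six ring atoms of the product are C3, C4, C8, C10, C7 and C6. As drawn, that six-membered ring already exists in the reactant as a cyclohexadiene, with the saturated bridge spanning C3 and C10. Each bridgehead loses one carbon neighbour, keeps its hydrogen and becomes an ordinary ring carbon. One molecule goes in and two come out. How high is the barrier to losing that two-carbon bridge?

Each number in a solvent rests on single points at the gas-phase geometries, in electronic energy at B3LYP-D3(BJ)/def2-SVP, and is set against the gas phase; the barrier is counted from the minimum at the reactant end of the path; up to 0.5 kcal/mol counts as about the same. For the loss of ethylene the calculation gives a barrier of 28.5 kcal/mol in the gas phase. Acetonitrile lowers the barrier by 0.4 kcal/mol in the conductor-like model and raises it by 0.3 kcal/mol in SMD: both count as about the same as in the gas phase. Toluene lowers the barrier by 0.2 kcal/mol in the conductor-like model and raises it by 0.5 kcal/mol in SMD: both count as about the same as in the gas phase. In the conductor-like model the barrier comes out about the same in acetonitrile and in toluene: 0.2 kcal/mol apart. The charges are IAO charges. The labelled atoms as drawn are the bridgeheads C3 and C10, the four carbons C4, C8, C6 and C7 of the unsaturated bridges, and C9 and C11 of the saturated bridge; at them C3-C11 and C10-C9 break, C9-C11 rises to a double bond, and the six ring bonds take on the pattern of the ring in the product. Signs aside, the labelled atoms bear about as much charge at the transition state as at the reactant end of the path. Take 100 steps computed alike whose labelled atoms bear about as much charge, signs aside, at the transition state: acetonitrile in the conductor-like model lowers the barrier in 46 of them, leaves it about the same in 36 and raises it in 18; this step is among the 36 with about the same barrier; in SMD acetonitrile leaves this step's barrier about the same.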